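Two bonds have to be made and one broken in `CN=[C:4]=[N:2]C1CCC1.C[C:8](=[O:1])[OH:3]>>C/N=[C:4](/[NH:2]C1CCC1)[O:1][C:8](C)=[O:3]`. The step drawn here, read from left to right, is an addition of a carboxylic acid to a carbodiimide over a ring of six, giving the O-acylisourea. The new bonds are N2-H3 and C4-O1, and the bond that breaks is O3-H3. The left side holds two molecules. In the carbodiimide, C4 stands between two nitrogens, double-bonded to N2 on one side and to a nitrogen carrying a methyl group on the other. N2 carries a cyclobutyl group. That group is a ring of four carbons. The second molecule is acetic acid: C8 carries a methyl group, a double bond to O1 and a single bond to O3, and O3 carries H3. H3 passes from O3 to N2, and O1 becomes bound to C4. N2-C4 drops to a single bond. O1-C8 drops to a single bond, and C8-O3 rises to a double bond. The right side holds one molecule. In it, C4 has three neighbours: N2, O1 and the nitrogen with the methyl group, to which it is double-bonded. N2 holds the former H3 beside its cyclobutyl group. O1 links C4 to C8, which carries the methyl group and O3. By reaction energy is meant the difference between the separate, relaxed molecules of the two sides; one set of geometries, optimised at B3LYP-D3(BJ)/def2-SVP, serves both levels; all energies are electronic energies in the gas phase. This step's reaction energy is -15.8 kcal/mol at B3LYP/def2-SVP and -20.7 kcal/mol at B3LYP-D3(BJ)/def2-SVP; that is a shift of -4.9 kcal/mol. Within the class, over 49 counted steps, shifts run from -6.6 kcal/mol to -4.8 kcal/mol in eight cases of ten, with a median of -5.4 kcal/mol; among those counted, this step lies inside that span. For a further step in this class, take 5.4 kcal/mol off its reaction energy at B3LYP/def2-SVP to estimate the one at B3LYP-D3(BJ)/def2-SVP, give or take 1.2 kcal/mol (how far the span above reaches from its median); what the margin covers is the shift's spread among the counted steps, not the error of either level. This step by the rule: -15.8 kcal/mol less 5.4 kcal/mol comes to -21.2 kcal/mol; the calculation at B3LYP-D3(BJ)/def2-SVP has -20.7 kcal/mol; 0.5 kcal/mol apart, inside the margin.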